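`FC(F)(F)[C:1]1=[CH:2][C@H:9]2O[C@@H:8]1[CH:3]=[CH:6]2>>FC(F)(F)[c:1]1[cH:2][cH:9]o[cH:8]1.[CH:6]#[CH:3]`

`Fc1cc(F)cc([C:1]2=[CH:2][C@@H:9]3O[C@H:8]2[CH:3]=[CH:6]3)c1>>Fc1cc(F)cc(-[c:1]2[cH:2][cH:9]o[cH:8]2)c1.[CH:6]#[CH:3]`

Taken from left to right as drawn, each of the two reactions is a retro-Diels-Alder loss of an alkyne from a 7-oxanorbornadiene to a furan.

Both left-hand sides share one skeleton: a six-membered carbon ring with a single oxygen bridging across it, and the atom labels mean the same thing in each reaction. That oxygen is joined to C8 and C9, and the double bonds of the bicycle are C2-C1 and C3-C6. Each right-hand side has two molecules: a furan whose ring is C1, C2, C9, the oxygen and C8, and acetylene, made of C3 and C6.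

The bond changes are the same for both members. C9-C6 breaks, and C8-C3 breaks. No pair of atoms that is unbonded on the left-hand side is bonded on the right-hand side. C3-C6 rises to a triple bond. C9-C2 rises to a double bond, and so does C1-C8. C2-C1 drops to a single bond.

The one change from member to member is the group on C1. In the trifluoromethyl member, C1 is bonded to a carbon that carries three fluorines. In the 3,5-difluorophenyl member, C1 is bonded to a carbon of a benzene ring, and the two fluorines stand on that ring, each two ring bonds from that carbon. So the group sits on an atom whose bonds change, through C2-C1 and C1-C8. C1 is also next to C8, one end of the broken C8-C3, and two bonds from C9, one end of the broken C9-C6. In the furan the group stands on C1, between C2 and C8.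

A difference of 1.0 kcal/mol or less is too close to call; above that, the lower reaction energy is the more negative or less positive one; the four reaction energies are computed at B3LYP-D3(BJ)/def2-SVP for the gas phase; reactants and products keep the structures optimised at B3LYP-D3(BJ)/def2-SVP, where their harmonic frequencies are computed as well; both reaction energies are defined alike: the difference between the separate, relaxed molecules of the two sides, with the left-hand side subtracted; in the free energies the temperature is 298.15 K and each molecule is an ideal gas at 1 atm; one molecule ends as two in both reactions: translation and rotation are gained at the cost of vibration, a gain of entropy that the free energy counts and the electronic energy does not.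

The trifluoromethyl member's reaction energy in electronic energy amounts to 14.2 kcal/mol, the 3,5-difluorophenyl member's to 15.1 kcal/mol: too close to call, the difference being 0.9 kcal/mol.

The reaction energies in free energy are -1.1 kcal/mol (the trifluoromethyl member) and 0.0 kcal/mol (the 3,5-difluorophenyl member): a difference of 1.1 kcal/mol, and the trifluoromethyl member lies lower.

The 3,5-difluorophenyl member's reaction energy less the trifluoromethyl member's equals the energy of an exchange on paper, in which the 3,5-difluorophenyl member's reaction runs forwards and the trifluoromethyl member's backwards.

On going from electronic energy to free energy the reaction energy of the trifluoromethyl member shifts by -15.3 kcal/mol, the one of the 3,5-difluorophenyl member by -15.1 kcal/mol; that takes the difference from +0.9 kcal/mol to +1.1 kcal/mol: a change of 0.2 kcal/mol.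

The count for this class covers 202 pairs built from 157 reactions: the median shift of a reaction energy is 15.3 kcal/mol in size, the median change of a difference 0.3 kcal/mol; eight in ten differences change by 1.3 kcal/mol or less; ranking is possible in electronic energy for 108 pairs: in free energy the ranking comes out the same in 94, opposite in none, too close to call in 14; this pair is one of the pairs counted for the class.

In the case of one more pair from this class, no correction is applied: the difference in electronic energy is taken over in free energy, and eight times out of ten that misses by 1.3 kcal/mol or less; the lower member stays the lower in 94 of 108 pairs that can be ranked; single reaction energies are shifted at least twice as much, 15.3 kcal/mol against 0.3 kcal/mol in the median; the 1.3 kcal/mol reflects how the differences scatter, not how accurate the harmonic treatment is.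

Carried over unchanged, this pair's difference would be off by 0.2 kcal/mol, within the 1.3 kcal/mol allowed; and a ranking is possible in free energy (the trifluoromethyl member lower) but not in electronic energy.

How often such an estimate holds was counted on some computed cases of the class; for further cases it may hold less often.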